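The forecaster saw the drawn structures and the bonds that change, and it saw no number from the calculation. No length, no energy and no charge reached it. The reaction as drawn is `C(Oc1n[c:8](ccc1)[Cl:2])(c1cccs1)=O.c1c[c:7](ccc1)[O-:6]>>c1cc[c:8]([O:6][c:7]2ccccc2)nc1OC(=O)c1sccc1.[Cl-:2]`. The step is an attack by an anion on an aromatic carbon that bears a halogen. In the substrate the chlorine Cl2 is bonded to C8, a ring carbon next to the ring nitrogen, and the ester oxygen is bonded to the other carbon next to that nitrogen. The phenoxide brings its charged oxygen O6, bonded to C7. So C8-O6 forms and C8-Cl2 breaks.

The forecaster reasoned that the ring nitrogen would be the main activator because it would take up negative charge as phenoxide adds beside it. It thought the acyloxy group and the thiophene ester should add a little further pull. It judged the ring only moderately activated. The forecaster expected chloride to be a good leaving group. It judged phenoxide a delocalised and weakly basic anion that should attack less readily than an alkoxide. The forecaster expected a transition state that lies late for C8-O6. That carbon-oxygen bond should be far along and should stay clearly longer than in a normal aryl ether. C8-Cl2 should be stretched moderately from its usual length. The forecaster reasoned that disturbing the ring and the poor nucleophilicity of phenoxide should both cost energy.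

For the numbers, the scale is gas-phase free energy (low modes treated after Grimme, 298 K, 1 atm), from the complex of the two partners. Behind both geometries and energies stands a neural network potential named OrbMol v2. For the attack of O6 on C8, the computation yields an 18.0 kcal/mol barrier. The blind forecast of 17.0 kcal/mol for the barrier proved 1.0 kcal/mol too low. The step as a whole comes out with a -18.1 kcal/mol reaction energy from one end of the path to the other, where the products lie together as one complex. A single conformer and arrangement of the partners was followed, and a lower one may exist.

Bond orders (Wiberg) and charges were taken from GFN2-xTB. The saddle point shows a C8-O6 bond order of 0.47 at the saddle, a C8-Cl2 bond order of 0.89 and a C7-O6 bond order of 1.19. For the new bond, the optimised structures have C8-O6 measuring 1.37 Å in the path's last minimum and C8-O6 at 1.80 Å in the transition structure. The forecast of 1.85 Å for C8-O6 lay 0.05 Å too long. The carbon-chlorine bond appears with a C8-Cl2 separation of 1.75 Å at the reactant end of the path and C8-Cl2 at 1.80 Å in the transition state. The forecast of 2.10 Å for C8-Cl2 came out 0.30 Å too long. The potential mimics ωB97M-V in def2-TZVPD. To match DFT on similar steps, the energy of the saddle point was lowered by three tenths of a kcal/mol.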